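`CC(=O)[N-:6][N+:8](C)=[CH2:2].C[CH:1]=[CH2:5]`

Two bonds have to be made: C2-C5 forms and N6-C1 forms. Nothing is marked as breaking. I start there and look at who carries these atoms.

One molecule is `CC(=O)[N-:6][N+:8](C)=[CH2:2]`. C2 is its methylene end, doubly bonded to N8, which carries the positive formal charge and a methyl group. N6 sits next to N8, carries the negative formal charge, and holds the acetyl group. The other molecule is `C[CH:1]=[CH2:5]`. C5 is its methylene end, C1 is the carbon with the methyl group.

I join them. C2 takes C5. N6 takes C1. Then C2-N8 drops to a single bond, and C5-C1 drops to a single bond. The formal charges on N6 and N8 are gone in the product.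

I check the product, `CC(=O)[N:6]1[N:8](C)[CH2:2][CH2:5][C@@H:1]1C`. Going round: N6, N8, C2, C5, C1, back to N6. That is a five-membered ring as drawn. C1 is now a stereocentre with its methyl group, next to the acylated nitrogen. Good.

The saddle point is endo. It was located at B3LYP-D3(BJ)/def2-SVP, and so were the minima on both sides. The other levels are single points on these structures.

Now my questions. How high is the barrier? What does the number become when the level is changed and the structures are kept? What belongs to the dispersion term?

I fix the convention once: barriers are counted from the separated molecules; unless something else is named they are given in electronic energy, in the gas phase, at B3LYP-D3(BJ)/def2-SVP.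

Shifts come before the barriers themselves. I take the dispersion term to begin with: at B3LYP-D3(BJ)/def2-SVP, in electronic energy, the D3(BJ) dispersion term lowers the barrier, counted from the separated molecules, by 8.5 kcal/mol. Next the change of level: going from B3LYP-D3(BJ)/def2-SVP to M06-2X/6-31G(d)//B3LYP-D3(BJ)/def2-SVP, in electronic energy in the gas phase, raises the barrier, counted from the separated molecules, by 2.5 kcal/mol.

Now the barriers, one level after another. For the geometry's own level the calculation finds a barrier of 7.0 kcal/mol in electronic energy above the separated molecules at B3LYP-D3(BJ)/def2-SVP in the gas phase. With the dispersion term left out, I get a barrier of 15.5 kcal/mol in electronic energy above the separated molecules at B3LYP/def2-SVP//B3LYP-D3(BJ)/def2-SVP in the gas phase. The remaining single point yields a barrier of 9.5 kcal/mol in electronic energy above the separated molecules at M06-2X/6-31G(d)//B3LYP-D3(BJ)/def2-SVP in the gas phase.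

The reaction energies get their own look, in the same order of levels. The ring closure has a reaction energy in electronic energy between the separate, relaxed molecules of the two sides at B3LYP-D3(BJ)/def2-SVP in the gas phase that comes to -49.0 kcal/mol. The second entry is a reaction energy in electronic energy between the separate, relaxed molecules of the two sides at B3LYP/def2-SVP//B3LYP-D3(BJ)/def2-SVP in the gas phase that comes to -41.1 kcal/mol. The third is a reaction energy in electronic energy between the separate, relaxed molecules of the two sides at M06-2X/6-31G(d)//B3LYP-D3(BJ)/def2-SVP in the gas phase that comes to -56.0 kcal/mol. Outside that comparison, ωB97M-V/def2-TZVP, which benchmarks usually find more accurate, gives this step a barrier of 12.7 kcal/mol and a reaction energy of -50.9 kcal/mol on the same geometries.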